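I start with what is drawn. The reactant is `N#C[c:7]1[c:9]([O:8][CH2:6][CH:1]=[CH2:10])[cH:12]c[cH:11][cH:3]1`. A six-membered carbon ring carries two neighbours: C7 bears the cyano group, and C9 bears the ether oxygen O8. From O8 hangs an allyl chain: the methylene C6, then C1, then the terminal methylene C10. On the other side of C9 stands C12 with its hydrogen; next to C7 stands C3, then C11.

Now the product, `N#C[C@@:7]1([CH2:10][CH:1]=[CH2:6])[C:9](=[O:8])[CH:12]=C[CH:11]=[CH:3]1`. C7 holds four substituents: the cyano group, the allyl chain, C9 and C3. I read the chain again. It is attached through C10, and C6 is now the free end. The chain has turned round.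

I commit to the bond list. C7-C10 forms. O8-C6 breaks. C9-O8 rises to a double bond, so the ether oxygen ends as a ketone oxygen. C6-C1 rises to a double bond. C1-C10 drops to a single bond. I count the atoms involved: C7, C9, O8, C6, C1, C10. These six close a ring at the saddle point, and the calculation finds that ring as a chair. The change does not stop at that ring, because the carbon ring of the product is drawn as a dienone with localised double bonds. C3, C11 and C12 belong to that part.

The geometries come next. The saddle point and the minima on both sides were optimised at B3LYP-D3(BJ)/def2-SVP in the gas phase. All other levels are single points on those structures.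

I need a convention for the energies, and it is this: what follows is electronic energy at B3LYP-D3(BJ)/def2-SVP in the gas phase wherever nothing else is named, with each barrier counted from the reactant at its lowest located minimum.

What is open? How does the barrier differ when the dispersion term is left out? What does a change of basis set do? What does a change of the functional do?

I take the dispersion term to begin with: at B3LYP-D3(BJ)/def2-SVP, in electronic energy, the D3(BJ) dispersion term lowers the barrier, counted from the reactant at its lowest located minimum, by 5.3 kcal/mol.

Next the other basis set under the same functional: set against B3LYP-D3(BJ)/def2-SVP, B3LYP-D3(BJ)/def2-TZVP//B3LYP-D3(BJ)/def2-SVP lowers the barrier, counted from the reactant at its lowest located minimum, by 2.2 kcal/mol, both in electronic energy in the gas phase.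

Then the second functional in the original basis set: set against B3LYP-D3(BJ)/def2-SVP, PBE0-D3(BJ)/def2-SVP//B3LYP-D3(BJ)/def2-SVP raises the barrier, counted from the reactant at its lowest located minimum, by 3.8 kcal/mol, both in electronic energy in the gas phase.

Then the two range-separated levels. For one, set against B3LYP-D3(BJ)/def2-SVP, ωB97M-V/def2-TZVP//B3LYP-D3(BJ)/def2-SVP raises the barrier, counted from the reactant at its lowest located minimum, by 5.4 kcal/mol, both in electronic energy in the gas phase. For the other, set against B3LYP-D3(BJ)/def2-SVP, ωB97X-D/def2-TZVP//B3LYP-D3(BJ)/def2-SVP raises the barrier, counted from the reactant at its lowest located minimum, by 5.8 kcal/mol, both in electronic energy in the gas phase.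

How high is the barrier itself at each level? For this chair saddle point, keeping the structures of the saddle point and of the minima on both sides as B3LYP-D3(BJ)/def2-SVP gave them, the barrier in electronic energy above the reactant at its lowest located minimum in the gas phase is 35.8 kcal/mol at B3LYP-D3(BJ)/def2-SVP, 41.1 kcal/mol at B3LYP/def2-SVP, 33.6 kcal/mol at B3LYP-D3(BJ)/def2-TZVP, 39.5 kcal/mol at PBE0-D3(BJ)/def2-SVP, 41.1 kcal/mol at ωB97M-V/def2-TZVP and 41.6 kcal/mol at ωB97X-D/def2-TZVP.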